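A: Read the structures: `C1[N:9]2CCC(CC2)[C@]21N=C(c1c(O)cccc1)NC2.[CH3:8][Cl:2]>>Oc1ccccc1C1=N[C@@]2(CN1)C[N@+:9]1([CH3:8])CC[C@H]2CC1.[Cl-:2]`. N9 carries three carbon neighbours and no hydrogen, and one of those carbons is a methylene group joined to the spiro carbon. C8 is a methyl carbon bonded to Cl2.

B: What changes between the two sides?

A: N9-C8 forms and C8-Cl2 breaks. In the product N9 bears four carbons and a formal positive charge, and Cl2 stands alone as chloride. What happens here is a substitution of halide by a tertiary amine.

B: What is open, then, is the height of the saddle point. Which number deserves the name barrier? Does it move with the kind of energy, and with the place where the count begins?

A: The source of coordinates and energies is a neural network potential, OrbMol v2. In what comes, barriers count from the separated molecules, as gas-phase electronic energy, unless noted. On that footing the calculation shows a barrier of 24.6 kcal/mol above the isolated molecules, in electronic energy. The path started from one starting conformer.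

B: That is the bare electronic energy. What goes into the free energy here?

A: The low modes need a word: after Grimme, each vibration's entropy lies between that of a harmonic oscillator and that of a free rotor, the softer the vibration the closer to the rotor, while zero-point energy and enthalpy stay harmonic.

B: And the figure for this saddle point?

A: It comes out as a barrier of 36.9 kcal/mol above the separated molecules, in free energy (Grimme's treatment of low modes, 1 atm and 298 K). The barrier from the separate molecules climbs by 12.3 kcal/mol once free energy replaces electronic energy.

B: Those figures keep the two molecules apart. What about a count that begins at the minimum where they sit as partners?

A: Then the saddle point carries a barrier of 27.5 kcal/mol above the partners' complex, in electronic energy.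

B: How far apart do the two zeros lie?

A: The electronic barrier is 2.9 kcal/mol higher from the two partners' complex than from the isolated molecules.

B: And the same count in free energy?

A: Here the calculation reports a barrier of 30.2 kcal/mol above the complex of both partners, in free energy. The potential was trained to match ωB97M-V in def2-TZVPD.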